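The bonds to be made and broken are read off the labels of `C[C:7](=O)[C@:4]1(C)[CH:5]=[CH:6][C:1](C(F)(F)F)=[CH:2]1>>C[C:7](=O)[C@@H:2]1[C:4](C)=[CH:5][CH:6]=[C:1]1C(F)(F)F`. As drawn, from left to right, this step is a [1,5]-sigmatropic shift of an acyl group around a cyclopentadiene ring. C7-C2 is the bond to be made, and C7-C4 is the bond to be broken. The reactant `C[C:7](=O)[C@:4]1(C)[CH:5]=[CH:6][C:1](C(F)(F)F)=[CH:2]1` has a five-membered carbon ring, and its atoms run C4, C5, C6, C1, C2 and back to C4. Two double bonds stand in this ring, C6-C5 and C2-C1. C4 is the one saturated ring atom. It carries four carbon neighbours: C5 and C2 in the ring, a methyl group, and C7, the carbonyl carbon of the acetyl group. These four neighbours are all different, and C4 is the stereocentre of the reactant as drawn. C7 has its carbonyl oxygen and a methyl group besides, and neither of those bonds stands among the changes. C1 carries the trifluoromethyl group. C2, C5 and C6 carry one hydrogen each. C2 is a ring neighbour of C4, and it is the ring atom that receives C7; the hydrogen on C2 stays there. The acyl carbon therefore passes between two adjacent ring atoms. C7-C4 breaks and C7-C2 forms in the same step. Four ring bonds respond as drawn. C4-C5 rises to a double bond, and C1-C6 rises to a double bond. C2-C1 drops to a single bond, and C6-C5 drops to a single bond. The product `C[C:7](=O)[C@@H:2]1[C:4](C)=[CH:5][CH:6]=[C:1]1C(F)(F)F` keeps the five-membered ring, with its saturated atom now at C2, which bears a hydrogen and the acetyl group and is the stereocentre as drawn; C4, with its methyl group, and C1, with its trifluoromethyl group, now each stand in a ring double bond. Both barriers count from the reactant at its lowest located minimum, at B3LYP-D3(BJ)/def2-SVP, with geometries and harmonic frequencies of that level, as an ideal gas at 298.15 K and 1 atm; in this class one molecule passes through the saddle point. A Gibbs free energy of activation adds to the electronic barrier the changes in zero-point energy, thermal enthalpy and, times minus the temperature, entropy. A correction of -1.0 kcal/mol leads from 24.4 kcal/mol in electronic energy to 23.4 kcal/mol in free energy. 145 reactions of the class are counted: their median correction is -0.6 kcal/mol, and four of five run from -1.4 kcal/mol to +0.1 kcal/mol; here it lies inside that range. A margin of 0.8 kcal/mol around the electronic barrier less 0.6 kcal/mol took in at least four in five of these reactions: keep it for a further reaction. Here: 23.8 kcal/mol with the median correction, 23.4 kcal/mol by the calculation: 0.4 kcal/mol apart, inside the margin.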